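Start with the drawing, as you would at the bench before anything is mixed. The ethylthio compound is `CCS[B:6](SCC)[CH2:2][C:5](C)=[O:8]`. B6 carries two ethylthio groups and the methylene carbon C2. C2 is joined to the carbonyl carbon C5, and C5 bears a methyl group and the oxygen O8. The methylthio compound `CS[B:6](SC)[CH2:2][C:5](C)=[O:8]` is drawn the same way, with a methyl group in place of the ethyl group on each sulfur.

The reaction as drawn is `CCS[B:6](SCC)[CH2:2][C:5](C)=[O:8]>>CCS[B:6](SCC)[O:8][C:5](C)=[CH2:2]`. B6-O8 forms and B6-C2 breaks. C2-C5 rises to a double bond and C5-O8 drops to a single bond. So boron walks from carbon to oxygen, and the four atoms B6, C2, C5 and O8 do all the work. The two boron-sulfur bonds stay as drawn on both sides, and so do the chains on sulfur.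

The one change is in the group on B6, and it lies beyond the sulfur: the atom bonded to boron stays the same, and only the chain on that atom differs. What can a change that far out do to the step?

The forecaster reasoned that ethyl would donate slightly more than methyl and that boron would then pull a trace less on the carbonyl oxygen. The forecaster pictured the ethyl chains making dispersion contacts with the acetyl part, and it reasoned that these should help the transition state slightly. The forecaster expected the freedom of the chains to settle the reactant minimum a little and to push the ethylthio barrier up slightly. The forecaster concluded that these small effects would partly cancel and that the two barriers would come out about the same.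

Energies are given in electronic energy at ωB97M-V/def2-TZVP//B3LYP-D3(BJ)/def2-SVP in the gas phase, unless something else is named, and a barrier is counted from the reactant at its lowest located minimum. On the two barriers, the blind forecast that the two barriers would come out about the same does not hold: the barrier in electronic energy above the reactant at its lowest located minimum at ωB97M-V/def2-TZVP//B3LYP-D3(BJ)/def2-SVP in the gas phase for the methylthio member, 24.3 kcal/mol, is higher than that for the ethylthio member, 22.5 kcal/mol. The blind forecast of 0.3 kcal/mol for the gap between the two barriers in electronic energy above the reactant at its lowest located minimum at ωB97M-V/def2-TZVP//B3LYP-D3(BJ)/def2-SVP in the gas phase came out 1.5 kcal/mol too small. Put directly, the barrier in electronic energy above the reactant at its lowest located minimum at ωB97M-V/def2-TZVP//B3LYP-D3(BJ)/def2-SVP in the gas phase of the ethylthio member lies 1.8 kcal/mol below that of the methylthio member.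

Now to the transition states themselves. The bond orders are of Wiberg's kind, in the IAO basis and the charges are IAO charges, at B3LYP-D3(BJ)/def2-SVP. The bonds to ask about are the two at the atom that carries the thio groups, B6-O8 and B6-C2. How far has each one got? At the transition state of the ethylthio member, B6-O8 is further along than B6-C2. At the transition state of the methylthio member, B6-C2 is less advanced than B6-O8. Setting the two members side by side, the two members are about the same in the share of its change in bond order that B6-O8 has made, the share of its change in bond order that B6-C2 has made, the charge on B6, the charge on C2 and the charge on O8, all at the transition state. As for the place of the saddle point along the path, the transition state is central in both members.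

The step ends at `C=C(C)OB(SCC)SCC` for the ethylthio member and at `C=C(C)OB(SC)SC` for the methylthio member, each with boron on oxygen and a carbon-carbon double bond at the methylene end. For these end points, the reaction energy in electronic energy between the separate, relaxed molecules of the two sides at ωB97M-V/def2-TZVP//B3LYP-D3(BJ)/def2-SVP in the gas phase for the methylthio member, -7.9 kcal/mol, and that for the ethylthio member, -8.3 kcal/mol, are about the same. Last, a look at the barriers with the method used for the geometries: the barrier in electronic energy above the reactant at its lowest located minimum at B3LYP-D3(BJ)/def2-SVP in the gas phase for the methylthio member, 27.7 kcal/mol, is higher than that for the ethylthio member, 25.9 kcal/mol.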